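Look at this step with me, and read it from left to right: `C[c:2]1[n:1][n:6][n:3](-c2ccccc2[N+](=O)[O-])[n:9]1>>C[C:2]#[N+:9][N-:3]c1ccccc1[N+](=O)[O-].[N:1]#[N:6]`.

The forecaster pictured a ring that would open and give up its dinitrogen. As drawn, from left to right, this step is a loss of dinitrogen from a 2,5-disubstituted tetrazole to a nitrile imine.

Now read the drawing for yourself. The ring holds C2, N1, N6, N3 and N9. C2 carries the methyl group, and N3 carries the aryl ring with its nitro group in the ortho position. C2-N1 and N3-N6 break, N1 and N6 leave as dinitrogen, and C2 stays bound to N9.

How high should the climb be? The forecaster reasoned that the tetrazole would be a very stable starting point. It also reasoned that the nitrile imine would be a reactive species of high energy. The step should then cost energy overall, and the barrier should lie in the range that the forecaster thought normal for thermal loss of nitrogen from azoles. The forecaster assumed that the ortho-nitrophenyl group would keep the barrier close to that of a plain aryl case.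

And what should the saddle point look like? The forecaster argued that a step which costs energy and makes a high-energy dipole should have a transition state that looks like the products. That would mean a late saddle point, with the ring already bulging open and both breaking bonds stretched past their values in the ring. The forecaster thought the nitrogen-nitrogen bond intrinsically weaker, so N3-N6 should be somewhat longer than C2-N1 at that point.

Now open the calculation, and begin with the ring itself. The optimised structure has C2-N1 at 1.37 Å at the reactant end of the path and N3-N6 at 1.34 Å.

Then move to the saddle point. What has happened to the carbon-nitrogen bond? The computed structure has C2-N1 at 1.76 Å at the transition state. The forecast of 1.92 Å for C2-N1 was 0.16 Å too long.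

What about the other breaking bond? In the same structure you find N3-N6 at 2.20 Å. The forecast of 1.98 Å for N3-N6 was 0.22 Å too short.

How far have these bonds come? The bond orders are of Wiberg's kind, in the IAO basis and the charges are IAO charges, at B3LYP-D3(BJ)/def2-SVP. The saddle point carries a C2-N1 bond order of 0.54 at the transition state and an N3-N6 bond order of 0.29. The neighbouring bonds show a C2-N9 bond order of 1.93 and an N6-N1 bond order of 2.53. Put as progress, C2-N1 has covered 59% of the way to its product bond order, and N3-N6 has covered 77% of the way to its product bond order. The two breaking bonds have made 68% of their change in bond order on average. The blind forecast that the transition state would be late holds: the saddle point is late.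

Does the path break into parts? The path runs in one stage.

Follow the charge on one atom, the nitrogen that bears the aryl ring: the computed values are 0.14 e on N3 at the reactant end of the path and -0.19 e on N3 at the transition state.

Finally, the energies. Barriers are counted from the reactant at its lowest located minimum; unless something else is named they are given in electronic energy, in the gas phase, at ωB97M-V/def2-TZVP//B3LYP-D3(BJ)/def2-SVP. What does the whole step cost? The step as drawn comes with a 15.5 kcal/mol reaction energy in electronic energy between the separate, relaxed molecules of the two sides at ωB97M-V/def2-TZVP//B3LYP-D3(BJ)/def2-SVP in the gas phase.

And the barrier? The barrier in electronic energy above the reactant at its lowest located minimum in the gas phase, always with the saddle point and the minima on both sides as optimised at B3LYP-D3(BJ)/def2-SVP, comes to 33.7 kcal/mol at B3LYP-D3(BJ)/def2-SVP, 33.6 kcal/mol at B3LYP/6-31G(d), 30.9 kcal/mol at B3LYP-D3(BJ)/def2-TZVP, 44.7 kcal/mol at ωB97X-D/def2-SVP and 42.1 kcal/mol at ωB97M-V/def2-TZVP. The blind forecast of 40.0 kcal/mol for the barrier in electronic energy above the reactant at its lowest located minimum at ωB97M-V/def2-TZVP//B3LYP-D3(BJ)/def2-SVP in the gas phase was 2.1 kcal/mol too low.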